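`C[N+:7]([B-:9](F)(F)[CH2:8][C:2](c1c(F)c(F)c(F)c(F)c1F)=[CH2:4])=[CH2:6]`

When the pentafluorophenyl group on C2 is traded for a 3,5-difluorophenyl group, what happens to the barrier of a step in which a carbon-carbon bond forms and a carbon-boron bond breaks?

Start with the pentafluorophenyl member, drawn with its reacting atoms labelled: `C[N+:7]([B-:9](F)(F)[CH2:8][C:2](c1c(F)c(F)c(F)c(F)c1F)=[CH2:4])=[CH2:6]>>C[N:7]([B:9](F)F)[CH2:6][CH2:4][C:2](c1c(F)c(F)c(F)c(F)c1F)=[CH2:8]`. Its partner in this comparison is `[CH2:4]=[C:2]([CH2:8][B-:9](F)(F)[N+:7](=[CH2:6])C)c1cc(F)cc(F)c1`, and the aryl group is the one thing that differs. Read the reactant atom by atom. B9 carries two fluorines and the methylene carbon C8, and it is joined to N7. N7 carries a methyl group and a double bond to the methylene carbon C6. C8 is joined to C2, and C2 is double-bonded to the terminal carbon C4.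

What has to change? C4-C6 forms and C8-B9 breaks. C4-C2 drops to a single bond, C2-C8 rises to a double bond, and N7-C6 drops to a single bond. The formal charges on nitrogen and boron are gone in the product. Follow the atoms C4, C2, C8, B9, N7 and C6: at the transition state they form a ring of six atoms, a chair in both members.

Where does the change sit? The aryl group hangs on C2. C2 is neither end of C4-C6 nor of C8-B9; it stands next to C4 and next to C8. The pentafluorophenyl ring has five fluorines, the 3,5-difluorophenyl ring two. Does a change at that position reach the barrier? Does it reach the transition state? Does it reach the end of the step?

Unless something else is named, an energy here is an electronic energy at ωB97M-V/def2-TZVP on geometries from B3LYP-D3(BJ)/def2-SVP in the gas phase and a barrier is counted from the reactant at its lowest located minimum. Now the barrier itself: from the pentafluorophenyl member to the 3,5-difluorophenyl member the barrier in electronic energy above the reactant at its lowest located minimum at ωB97M-V/def2-TZVP//B3LYP-D3(BJ)/def2-SVP in the gas phase goes down by 1.6 kcal/mol, from 11.1 kcal/mol to 9.5 kcal/mol.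

Look next at the two transition states. Bond orders are Wiberg bond orders in the IAO basis, at B3LYP-D3(BJ)/def2-SVP. Take C4-C6, the new bond beside the carbon that bears the group, and then C8-B9 on the other side of C2. How far has each come, and how evenly do they change? The two members are about the same in the mean share of their change in bond order that the two forming and breaking bonds have made, the share of its change in bond order that C4-C6 has made, the share of its change in bond order that C8-B9 has made and the synchronicity, all at the transition state. And where on the path does the saddle point sit? The transition state is early in both members. Within the 3,5-difluorophenyl member, which of the two bonds has come further? C4-C6 is further along than C8-B9 at the transition state of the 3,5-difluorophenyl member.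

Where does the step end? Go on to the products, and the reaction energy in electronic energy between the reactant and the product, each at its lowest located minimum at ωB97M-V/def2-TZVP//B3LYP-D3(BJ)/def2-SVP in the gas phase for the pentafluorophenyl member, -23.2 kcal/mol, and that for the 3,5-difluorophenyl member, -24.2 kcal/mol, are about the same.

Finally, go back to the barrier, now taken at the level of the geometries themselves: the barrier in electronic energy above the reactant at its lowest located minimum at B3LYP-D3(BJ)/def2-SVP in the gas phase for the pentafluorophenyl member, 7.1 kcal/mol, is higher than that for the 3,5-difluorophenyl member, 5.2 kcal/mol.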